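The ring stays. The sulfonyl group stays on the other ring nitrogen, with its fluorophenyl ring. No bond forms or breaks, and the drawing reads the same on both sides of the step. Here is the molecule: `C1CN(S(c2ccc(cc2)F)(=O)=O)[CH2:6][N:3]([C:2]([CH2:4][CH3:7])=[O:1])[CH2:5]1`

The moving part is C2-N3, the bond from the carbonyl carbon to the ring nitrogen. What happens here is a turn about the bond from carbon to nitrogen of a tertiary amide. C5 and C6 hold N3 in the ring, and C2 carries O1 and the ethyl arm C4-C7. C6 also sits on the sulfonylated nitrogen. A neural network potential named OrbMol v2 yielded both geometries and energies.

The forecaster took the barrier to come mainly from losing donation of the N3 lone pair into the carbonyl, and used a plain dialkyl amide in the gas phase as the yardstick. It then saw two features that pulled the barrier below that yardstick. The strongly electron-withdrawing sulfonamide nitrogen on C6 made N3 a poorer donor and weakened the partial double bond in the planar minimum. The ethyl side on C2 crowded the ring carbon syn to it, and that strain was judged to ease as the amide twisted. No group offered a hydrogen bond to stabilise either the minimum or the saddle, and the two planar rotamers were taken to lie close in energy. At the saddle it pictured N3 pyramidalising and its lone pair leaving conjugation, which stretched the axis toward a single bond, helped by the electron-poor nitrogen and the acyl attachment.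

I check the energies first. Gas-phase electronic energy is meant, counted from the starting form, save where noted. I read a barrier of 18.0 kcal/mol in electronic energy, with a free energy barrier of 17.0 kcal/mol at 298 K (low modes after Grimme) beside it. The path was traced from a single initial conformer. The guess for the barrier in electronic energy, 15.5 kcal/mol, came out 2.5 kcal/mol too low. The end lies at 0.0 kcal/mol in electronic energy against the start, which counts as level. The free energy of the step at 298 K comes to -0.2 kcal/mol. The potential was fitted to ωB97M-V with def2-TZVPD.

Now I follow the atoms. The side of O1 is held by C5 at the start and by C6 at the end. At the start the torsion O1-C2-N3-C5 is about 0°, at the saddle point 70°, at the end about -175°. The torsion angle O1-C2-N3-C6 reads -59° at the transition state, against about -175° at the start and about 0° at the end. At the saddle point C5 and C6 straddle the carbonyl plane and lean toward O1.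

I turn to the axis. C2-N3 runs from 1.37 Å at the start to 1.44 Å in the transition structure and to 1.37 Å at the end. The forecast of 1.44 Å for the axis at the transition state met the computed value. The angle sum at N3 is 360° at the start, about 340° at the transition state and 360° at the end. C2-O1 runs from 1.22 Å through 1.20 Å in the transition state to 1.22 Å.

I glance at the arm last. A turn about C4-C2 comes with the motion. The dihedral angle C7-C4-C2-O1 goes from about -100° through -123° in the transition structure to about 95°. Only one of the two ways over the top was followed.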